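Let us write the step on the board: `[H]/N=[CH:2]\C.C[C:3]([N:4]=[C:8]=O)=[CH2:7]>>[H]/N=[C:2](\C)[C:8](=O)[N:4]=[C:3](C)[CH3:7]`. Two bonds have to form, C7-H2 and C8-C2, and one has to break, C2-H2. The rest we read off the drawing: C8-N4 drops to a single bond, C3-N4 rises to a double bond, and C7-C3 drops to a single bond. H2 leaves C2 and ends up on C7, the methylene end of the second molecule. C2 keeps its methyl group and its double bond to nitrogen, and it is now joined to C8. Then C3 carries two methyl groups and a double bond to N4.

At the saddle point the reacting atoms C2, H2, C7, C3, N4 and C8 form a ring of six atoms. We have that saddle point and the minima on both sides as structures optimised at B3LYP-D3(BJ)/def2-SVP, and each other level is a single point on those structures. How high does the saddle point stand? And how far does that number differ from level to level?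

A word on how we count: barriers are counted from the separated molecules; unless something else is named they are given in electronic energy, in the gas phase, at B3LYP-D3(BJ)/def2-SVP. For our transfer of H2 from C2 to C7, the calculation gives a 42.7 kcal/mol barrier in electronic energy above the separated molecules at B3LYP-D3(BJ)/def2-SVP in the gas phase. Staying with the same basis set, the next single point brings a 49.2 kcal/mol barrier in electronic energy above the separated molecules at B3LYP/def2-SVP//B3LYP-D3(BJ)/def2-SVP in the gas phase. The third level has another functional and another basis set, and its single point comes to a 49.6 kcal/mol barrier in electronic energy above the separated molecules at M06-2X/def2-TZVP//B3LYP-D3(BJ)/def2-SVP in the gas phase.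

Now we set each single point beside the level of the geometry, in the same order. Taking the first of them, in electronic energy in the gas phase, the change from B3LYP-D3(BJ)/def2-SVP to B3LYP/def2-SVP//B3LYP-D3(BJ)/def2-SVP raises the barrier, counted from the separated molecules, by 6.6 kcal/mol. For the second, in electronic energy in the gas phase, the change from B3LYP-D3(BJ)/def2-SVP to M06-2X/def2-TZVP//B3LYP-D3(BJ)/def2-SVP raises the barrier, counted from the separated molecules, by 6.9 kcal/mol.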